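Let us start with what the drawings alone tell us. On the board we have `Clc1ccccc1[C:9]1=[CH:7][CH2:4][CH2:5]1` and `N#Cc1cccc([C:9]2=[CH:7][CH2:4][CH2:5]2)c1`. Each is a four-membered ring with one double bond, and each ring carries one aryl group. The double bond joins C7 and C9, the aryl group stands on C9, C7 carries only a hydrogen, and C4 and C5 are the two methylene carbons. The reaction opens the ring: `Clc1ccccc1[C:9]1=[CH:7][CH2:4][CH2:5]1>>Clc1ccccc1[C:9]([CH:7]=[CH2:4])=[CH2:5]`. C4-C5 breaks, C4-C7 rises to a double bond, C9-C5 rises to a double bond, and C7-C9 drops to a single bond. The 3-cyanophenyl member goes the same way, to `C=CC(=C)c1cccc(C#N)c1`.

What we vary is the group on C9: 2-chlorophenyl in one member, 3-cyanophenyl in the other. C9 is itself a reacting atom, bonded to C5, one end of the bond that breaks. The group stands on neither end of C4-C5. The chlorine sits on the ring carbon next to the point of attachment, and the cyano group sits one position beyond that.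

What would we expect from the structures alone? The forecaster reasoned that the meta cyano group should withdraw only from a distance. It expected a fairly nonpolar opening to gain little from that. The forecaster thought that the ortho chlorine would twist the aryl ring in the reactant and the transition state alike. It reasoned that this twist should largely cancel between the two. The forecaster concluded that the two barriers would lie very close together, with no real difference to call.

One convention for the energies: unless something else is named, an energy here is an electronic energy at ωB97M-V/def2-TZVP on geometries from B3LYP-D3(BJ)/def2-SVP in the gas phase, and a barrier is counted from the reactant at its lowest located minimum. The blind forecast that the two barriers would come out about the same does not hold: the barrier in electronic energy above the reactant at its lowest located minimum at ωB97M-V/def2-TZVP//B3LYP-D3(BJ)/def2-SVP in the gas phase for the 3-cyanophenyl member, 37.1 kcal/mol, is lower than that for the 2-chlorophenyl member, 38.4 kcal/mol. On the size of the gap, the blind forecast of 0.5 kcal/mol for the gap between the two barriers in electronic energy above the reactant at its lowest located minimum at ωB97M-V/def2-TZVP//B3LYP-D3(BJ)/def2-SVP in the gas phase came out 0.8 kcal/mol too small. On the board we now write the step from one member to the other: the barrier in electronic energy above the reactant at its lowest located minimum at ωB97M-V/def2-TZVP//B3LYP-D3(BJ)/def2-SVP in the gas phase of the 2-chlorophenyl member lies 1.3 kcal/mol above that of the 3-cyanophenyl member.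

Now we look at each member's transition state. The bond to take up is C4-C5, the one that breaks, along with its two ends, C4 and C5. By bond order is meant the Wiberg bond order in the IAO basis, by charge the IAO charge, at B3LYP-D3(BJ)/def2-SVP. Looking at that bond and its two carbons, the two members are about the same in the share of its change in bond order that C4-C5 has made, the charge on C4 and the charge on C5, all at the transition state. Where along the path does the saddle point sit? The transition state is central in both members.

Now the end of the step, the open diene set against the closed ring. The reaction energy in electronic energy between the separate, relaxed molecules of the two sides at ωB97M-V/def2-TZVP//B3LYP-D3(BJ)/def2-SVP in the gas phase for the 3-cyanophenyl member, -4.8 kcal/mol, and that for the 2-chlorophenyl member, -5.0 kcal/mol, are about the same. A last comparison goes on the board, from the method behind the geometries: the barrier in electronic energy above the reactant at its lowest located minimum at B3LYP-D3(BJ)/def2-SVP in the gas phase for the 2-chlorophenyl member, 36.6 kcal/mol, is higher than that for the 3-cyanophenyl member, 35.4 kcal/mol.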